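In `CC(=O)[N-:5]/[N+:8](C)=[N:1]/C.C=CC[CH:2]=[CH2:9]>>C=CC[C@@H:2]1[N:1](C)[N:8](C)[N:5](C(C)=O)[CH2:9]1`, the bonds to be made are N1-C2 and N5-C9, and the bonds to be reduced in order are N1-N8 and C2-C9, each drawn double on the left and single on the right. As drawn, from left to right, this step is a 1,3-dipolar cycloaddition of an azimine to an alkene. The azimine `C/[N:1]=[N+:8](\C)[N-:5]C(C)=O` is an open chain of three nitrogens, N5, N8 and N1, with N8 in the middle. N5, at one end of that chain, carries the formal negative charge and an acetyl group, whose carbonyl carbon is bonded directly to it. N8 carries the formal positive charge and a methyl group. N1, at the other end, carries a methyl group and shares the drawn double bond of the chain with N8. The alkene `C=CC[CH:2]=[CH2:9]` is a chain of five carbons with a double bond at each end and a methylene group in the middle. The labelled double bond, between C2 and C9, is the one that reacts. C9 is its outer end, a methylene carbon with two hydrogens. C2 bears one hydrogen and an allyl group, which holds the other double bond; that bond carries no label and stands unchanged on the right. The acetyl-bearing end of the nitrogen chain meets C9, and the methyl-bearing end meets C2. New in the product `C=CC[C@H:2]1[CH2:9][N:5](C(C)=O)[N:8](C)[N:1]1C` is a five-membered ring of three nitrogens and two carbons, closed by N1-C2 and N5-C9. The formal charges are gone, and C2, bearing its hydrogen and the allyl group, is now a stereocentre, drawn as one configuration. Geometries from B3LYP-D3(BJ)/def2-SVP; on them electronic energies in the gas phase, barriers from the separated molecules. The transition state computed for this step is the endo one. The barrier of this step: 15.4 kcal/mol at M06-2X/def2-TZVP; 15.1 kcal/mol at ωB97M-V/def2-TZVP; the move, -0.3 kcal/mol. Over 162 steps of the class, computed alike, that change has a median of -0.6 kcal/mol; its middle eight tenths run from -1.4 kcal/mol to +0.2 kcal/mol: this step lies inside that span. For a next step of this class computed alike: add the class's median to the barrier at M06-2X/def2-TZVP and allow for 0.8 kcal/mol: in eight of ten or more of these steps the sum lay that near the barrier at ωB97M-V/def2-TZVP. For this step the sum is 14.8 kcal/mol and the barrier at ωB97M-V/def2-TZVP 15.1 kcal/mol: 0.3 kcal/mol apart, within the allowance; taken as it is, the barrier at M06-2X/def2-TZVP misses that at ωB97M-V/def2-TZVP by 0.3 kcal/mol; this step is one of the 162 steps counted.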